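`C[C:9](C)=[C:3]=O.CC(C)[CH:1]=[C:5]=O`

The two reactions differ in one group, the substituent on C1: isopropyl in one member, 2-thienyl in the other. Every other atom of the pair is the same. The isopropyl member is drawn as `C[C:9](C)=[C:3]=O.CC(C)[CH:1]=[C:5]=O>>CC(C)[C@@H:1]1[C:3](=O)[C:9](C)(C)[C:5]1=O`. In `C[C:9](C)=[C:3]=O`, C9 carries two methyl groups and is double-bonded to C3, which holds an oxygen. In `CC(C)[CH:1]=[C:5]=O`, C1 carries the isopropyl group and one hydrogen and is double-bonded to C5, which also holds an oxygen. The partner `O=[C:5]=[CH:1]c1cccs1` has the 2-thienyl group in that place. Two bonds form, C9-C5 and C3-C1, and C9-C3 and C1-C5 each drop to a single bond. Both reactions end in a four-membered ring with two ketone groups. The varied group therefore stands directly on an atom that gains a bond.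

Three questions are open. What does the exchange of groups do to the barrier? At the transition state, how far has each new bond come in each member, and how evenly do the two change? Where does the step end for each group?

Unless something else is named, an energy here is an electronic energy at ωB97M-V/def2-TZVP on geometries from B3LYP-D3(BJ)/def2-SVP in the gas phase, and a barrier is counted from the separated molecules. In the calculation, from the 2-thienyl member to the isopropyl member the barrier in electronic energy above the separated molecules at ωB97M-V/def2-TZVP//B3LYP-D3(BJ)/def2-SVP in the gas phase goes up by 5.7 kcal/mol, from 9.5 kcal/mol to 15.2 kcal/mol.

The transition states come next. Bond orders are Wiberg bond orders in the IAO basis, at B3LYP-D3(BJ)/def2-SVP. As for their position on the path, the transition state is early in both members. C1 is one end of C3-C1, and the inquiry starts at that bond. For this bond, the share of its change in bond order that C3-C1 has made at the transition state of the 2-thienyl member, 6%, is smaller than that at the transition state of the isopropyl member, 13%. The other new bond, C9-C5, joins C5, the neighbour of C1, to the carbon bearing the two methyl groups. Here the computed structures show that the share of its change in bond order that C9-C5 has made at the transition state of the isopropyl member, 67%, is larger than that at the transition state of the 2-thienyl member, 60%.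

Each member can then be read on its own. Within one pair of bonds, C9-C5 is further along than C3-C1 at the transition state of the 2-thienyl member. The second pair gives the matching statement: C9-C5 is further along than C3-C1 at the transition state of the isopropyl member. Over both new bonds, the mean share of their change in bond order that the two forming bonds have made at the transition state of the isopropyl member, 40%, is larger than that at the transition state of the 2-thienyl member, 33%.

How evenly do the two bonds change? For this measure, the synchronicity at the transition state of the isopropyl member, 0.32, is larger than that at the transition state of the 2-thienyl member, 0.19.

The step ends at the ring, and there the reaction energy in electronic energy between the separate, relaxed molecules of the two sides at ωB97M-V/def2-TZVP//B3LYP-D3(BJ)/def2-SVP in the gas phase for the isopropyl member, -32.5 kcal/mol, is lower than that for the 2-thienyl member, -30.2 kcal/mol.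

Finally, for the geometries' own method, the barrier in electronic energy above the separated molecules at B3LYP-D3(BJ)/def2-SVP in the gas phase for the isopropyl member, 11.8 kcal/mol, is higher than that for the 2-thienyl member, 5.3 kcal/mol.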